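Nothing can be judged until the drawing has been read, so here it is: `c1([C:3](=[CH2:2])c2cc(OC)c(c(OC)c2)OC)cc(OC)nc(c1)OC.C[C:1](C)C>>c1c(cc(OC)nc1OC)[C:3]([CH2:2][C:1](C)(C)C)c1cc(c(c(OC)c1)OC)OC`. Take the substrate. C3 bears two rings, a pyridine ring with two methoxy groups on the carbons beside its nitrogen, and a phenyl ring with three methoxy groups. C2 is a bare methylene carbon with two hydrogens, and nothing but hydrogen sits on it. The partner is the tert-butyl radical, whose C1 carries three methyl groups. The drawing shows an attack of a carbon radical at the unsubstituted end of a vinyl arene. What must change? C2-C1 forms. C2-C3 turns into a single bond. In the product, C3 keeps both rings and is the radical carbon. None of this tells us what the transition state looks like, and a drawing gives no distances. How close are C1 and C2 there? Does C2-C3 there look like the double bond of the substrate or the single bond of the product? The optimised structure shows C2-C1 of length 2.36 Å at the transition state, alongside C2-C3 measuring 1.36 Å in the transition structure. What should those lengths be read against? Against them stand C2-C3 measuring 1.33 Å at the reactant end of the path, and then C2-C3 measuring 1.50 Å in the path's last minimum with C2-C1 at 1.56 Å at the path's end. Energies are the next thing to ask about, and they need their terms stated: gas-phase free energy (low modes treated after Grimme, 298 K, 1 atm) is meant, counted from the complex of the two partners. Behind both geometries and energies stands the neural network potential OrbMol v2. How high is the climb? The calculation gives a 6.5 kcal/mol barrier. And where does the step finish? It comes out with a -22.4 kcal/mol reaction energy from start to end of the path. The barrier is counted from one conformer and arrangement of the partners, and a lower one may exist. The potential stands in for ωB97M-V/def2-TZVPD.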